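Two new bonds have to be made in `N#CC[N:5]=[N+:8]=[N-:2].O=[N+]([O-])c1ccc([C:4]#[CH:6])cc1>>N#CC[n:5]1[n:8][n:2][cH:6][c:4]1-c1ccc([N+](=O)[O-])cc1`: N5-C4 and N2-C6. As drawn, nothing has to be broken outright: N8-N2 and C4-C6 stay joined and end up as bonds of the new ring. On the azide, N5 is the nitrogen that carries the cyanomethyl group, and N2 is the terminal nitrogen of the chain. On the alkyne, C4 carries the nitrophenyl ring and C6 carries the hydrogen. The product as drawn has a five-membered ring, with the cyanomethyl group on N5 and the nitrophenyl ring on the neighbouring C4.

The step drawn here, read from left to right, is a 1,3-dipolar cycloaddition of an azide to an alkyne.

For anyone planning around this step, the thing to ask for is the barrier, and a barrier always belongs to some level. The saddle point and the minima on both sides were optimised at B3LYP-D3(BJ)/def2-SVP in the gas phase. The other two levels, B3LYP/6-31G(d) and M06-2X/6-31G(d), are single points on those structures. How high is the barrier at the level that found the structures? What do the two single-point levels give? What is the energy of the whole step at each level? And what separates each single-point barrier from the first one?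

What follows is electronic energy at B3LYP-D3(BJ)/def2-SVP in the gas phase, with each barrier counted from the separated molecules, wherever nothing else is named. The level that found the structures gives a barrier that comes to 11.7 kcal/mol above the separated molecules, in electronic energy at B3LYP-D3(BJ)/def2-SVP in the gas phase. The first single-point level comes out with a barrier that comes to 18.2 kcal/mol above the separated molecules, in electronic energy at B3LYP/6-31G(d)//B3LYP-D3(BJ)/def2-SVP in the gas phase. The second single-point level yields a barrier that comes to 15.8 kcal/mol above the separated molecules, in electronic energy at M06-2X/6-31G(d)//B3LYP-D3(BJ)/def2-SVP in the gas phase.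

Now the whole step, with two separate molecules on the left and one ring compound on the right. The calculation at the level of the optimisation arrives at a reaction energy of -72.7 kcal/mol between the separate, relaxed molecules of the two sides, in electronic energy at B3LYP-D3(BJ)/def2-SVP in the gas phase. The first single-point level gives a reaction energy of -66.6 kcal/mol between the separate, relaxed molecules of the two sides, in electronic energy at B3LYP/6-31G(d)//B3LYP-D3(BJ)/def2-SVP in the gas phase. The second single-point level comes to a reaction energy of -77.3 kcal/mol between the separate, relaxed molecules of the two sides, in electronic energy at M06-2X/6-31G(d)//B3LYP-D3(BJ)/def2-SVP in the gas phase.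

That leaves the gap between the barriers, taken in the same order of levels. From B3LYP-D3(BJ)/def2-SVP to B3LYP/6-31G(d)//B3LYP-D3(BJ)/def2-SVP the barrier, counted from the separated molecules, rises by 6.5 kcal/mol; both barriers are in electronic energy in the gas phase. For the second single-point level, from B3LYP-D3(BJ)/def2-SVP to M06-2X/6-31G(d)//B3LYP-D3(BJ)/def2-SVP the barrier, counted from the separated molecules, rises by 4.1 kcal/mol; both barriers are in electronic energy in the gas phase. Outside that comparison, ωB97M-V/def2-TZVP, which benchmarks usually find more accurate, gives this step a barrier of 17.6 kcal/mol and a reaction energy of -72.2 kcal/mol on the same geometries.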